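`CC[c:4]1o[cH:1][cH:5][cH:8]1.CC/[CH:2]=[N:3]/C`

Note to self, start with the ring: at the saddle point six reacting atoms make up a ring, C4, C8, C5, C1, N3 and C2, and the step they belong to is `CC[c:4]1o[cH:1][cH:5][cH:8]1.CC/[CH:2]=[N:3]/C>>CC[C@@:4]12O[C@@H:1]([CH:5]=[CH:8]1)[N:3](C)[C@H:2]2CC`. The step drawn here, read from left to right, is a hetero-Diels-Alder reaction of a diene with a heterodienophile.

Reading the left side: in the diene `CC[c:4]1[cH:8][cH:5][cH:1]o1` an ethyl group stands on C4, a hydrogen on C1, and the ring oxygen links these two carbons. C8 and C5 complete that five-membered ring. In `CC/[CH:2]=[N:3]/C` C2 carries an ethyl group and a hydrogen, N3 carries a methyl group, and a double bond joins them. Now the right side. Two bonds form, C4-C2 and C1-N3. C2-N3 drops to a single bond. C4-C8 and C5-C1 drop to single bonds, and C8-C5 rises to a double bond. In `CC[C@@H:2]1[N:3](C)[C@@H:1]2[CH:5]=[CH:8][C@@:4]1(CC)O2` the ring oxygen stands as a bridge between C4 and C1, C4 still has its ethyl group, and N3 still has its methyl group. The transition state has the endo shape.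

The saddle point and the minima on both sides were optimised at B3LYP-D3(BJ)/def2-SVP in the gas phase. Every other level here is a single point on those geometries. Questions for later me: how high is the barrier at each level? How far apart do the levels put it? And what happens to the reaction energy from level to level?

One convention to keep straight: what follows is electronic energy at B3LYP-D3(BJ)/def2-SVP in the gas phase, with each barrier counted from the separated molecules, wherever nothing else is named.

I note the shifts ahead of the barriers, one single-point level at a time. Going from B3LYP-D3(BJ)/def2-SVP to M06-2X/6-311+G(d,p)//B3LYP-D3(BJ)/def2-SVP, in electronic energy in the gas phase, moves the barrier, counted from the separated molecules, by 0.8 kcal/mol: the two values count as about the same. For the other single-point level, going from B3LYP-D3(BJ)/def2-SVP to PBE0-D3(BJ)/def2-TZVP//B3LYP-D3(BJ)/def2-SVP, in electronic energy in the gas phase, moves the barrier, counted from the separated molecules, by 0.6 kcal/mol: the two values count as about the same.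

Next the barriers themselves, in that same order. The single points of the opening level give a barrier that comes to 29.6 kcal/mol in electronic energy above the separated molecules at M06-2X/6-311+G(d,p)//B3LYP-D3(BJ)/def2-SVP in the gas phase. The second set of single points comes with a barrier that comes to 28.2 kcal/mol in electronic energy above the separated molecules at PBE0-D3(BJ)/def2-TZVP//B3LYP-D3(BJ)/def2-SVP in the gas phase. For the level of the optimisation itself, the calculation finds a barrier that comes to 28.8 kcal/mol in electronic energy above the separated molecules at B3LYP-D3(BJ)/def2-SVP in the gas phase.

Final item, the two sides as relaxed molecules, again in that order. The opening single-point level has a -2.3 kcal/mol reaction energy in electronic energy between the separate, relaxed molecules of the two sides at M06-2X/6-311+G(d,p)//B3LYP-D3(BJ)/def2-SVP in the gas phase. The second one has a -2.7 kcal/mol reaction energy in electronic energy between the separate, relaxed molecules of the two sides at PBE0-D3(BJ)/def2-TZVP//B3LYP-D3(BJ)/def2-SVP in the gas phase. The level of the optimisation ends the list with a 1.5 kcal/mol reaction energy in electronic energy between the separate, relaxed molecules of the two sides at B3LYP-D3(BJ)/def2-SVP in the gas phase.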